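`C[CH2:1][c:8]1[n:6][o:5][c:7](=O)[o:2]1`

Start with the ethyl group: you find its methylene carbon C1 on ring carbon C8, and on ring carbon C7 you find a carbonyl oxygen outside the ring, as this step draws them: `C[CH2:1][c:8]1[n:6][o:5][c:7](=O)[o:2]1>>C[CH2:1][N:6]=[C:8]=[O:2].O=[C:7]=[O:5]`. As drawn, from left to right, this step is a loss of carbon dioxide from a dioxazolone to an isocyanate (the Lossen type). What stands on the left? One molecule, `C[CH2:1][c:8]1[n:6][o:5][c:7](=O)[o:2]1`, a five-membered ring of two carbons, two oxygens and one nitrogen. And on the right? Two molecules: ethyl isocyanate, `C[CH2:1][N:6]=[C:8]=[O:2]`, and carbon dioxide, `O=[C:7]=[O:5]`. Which bond is new on the product side? C1-N6 forms, so the ethyl group stands on the nitrogen. Which bonds are gone? C1-C8 breaks, N6-O5 breaks and C7-O2 breaks. Where do you find the ring atoms on the product side? N6, C8 and O2 make up the isocyanate chain, and C8-O2 rises to a double bond there. C7 and O5 belong to carbon dioxide, where O5-C7 rises to a double bond.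

A single level serves throughout, B3LYP-D3(BJ)/def2-SVP in the gas phase, for geometries and harmonic frequencies too; for both reaction energies the reactant side's energy is taken off the product side's: a difference between the separate, relaxed molecules of the two sides; the class is one in which one molecule becomes two. The electronic reaction energy of this step, -39.2 kcal/mol, becomes -41.9 kcal/mol with zero-point energy: the correction amounts to -2.7 kcal/mol. The correction is a change in zero-point energy, the energy that every vibration keeps even at absolute zero: where one molecule splits, some of its vibrations turn into translation and rotation of the two parts, which takes from the product side's zero-point energy. For the 8,144 computed steps of whatever class in which one molecule becomes two, the largest with 24 non-hydrogen atoms, the correction has a median of -3.8 kcal/mol, and four in five lie between -5.0 kcal/mol and -2.4 kcal/mol; so a step of no known class is estimated by its electronic reaction energy less 3.8 kcal/mol, with 1.4 kcal/mol as the margin. Set apart as this class, 256 counted steps show a median correction of -2.6 kcal/mol, with -2.8 kcal/mol to -2.5 kcal/mol for four in five; the step told here stands inside that range. For a further step of the class: take 2.6 kcal/mol off its electronic reaction energy to obtain the one with zero-point energy; margin 0.2 kcal/mol, that range's farthest reach from its median; the two margins come from how far the corrections scatter; the error of the level itself is in neither. For this step the coarser estimate is -43.0 kcal/mol, the computed value -41.9 kcal/mol: 1.1 kcal/mol away, inside the coarser rule's margin of 1.4 kcal/mol. By the class's rule the estimate is -39.2 kcal/mol less 2.6 kcal/mol, or -41.8 kcal/mol: a gap of 0.1 kcal/mol to the computed -41.9 kcal/mol, inside that rule's margin of 0.2 kcal/mol; the nearer estimate is the class's.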